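The reactant `C#C[C:2](=[O:6])[CH2:7][OH:8]` carries an ethynyl group on the carbonyl carbon C2. The oxygen of that carbonyl group is O6. Next to C2 sits the methylene carbon C7, which bears H7 and the hydroxyl oxygen O8, and O8 in turn bears H8. In the product `C#C[C@H:2]([OH:6])[CH:7]=[O:8]` the same carbon chain is kept, but the carbonyl group now sits at C7 and the hydroxyl group at C2.

Which bonds must change? Two hydrogens move. C7-H7 breaks and C2-H7 forms, which carries H7 from one carbon to its neighbour. O8-H8 breaks and O6-H8 forms, which carries H8 from one oxygen to the other. As drawn, C2-O6 drops to a single bond and O8-C7 rises to a double bond. No bond between heavy atoms is made or cut. At the transition state the reacting atoms form a ring of six atoms.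

What would one expect from the structures alone? The forecaster reasoned that passing a proton between two oxygens should be the easy part and that shifting a hydride between two carbons should be the costly part. It therefore expected O8-H8 to loosen before C2-H7 begins to form. The forecaster pictured a stage of proton motion that would be followed by a stage of hydride motion, so that the path would run in two stages. The forecaster judged the two carbonyl compounds to be of like stability, and so it expected a central transition state. For an unassisted hydride shift it expected a high barrier.

Two conventions are needed to follow the path. For the energies, barriers are counted from the minimum at the reactant end of the path; unless something else is named they are given in electronic energy, in the gas phase, at B3LYP-D3(BJ)/def2-SVP. For the bonds, by bond order is meant the Wiberg bond order in the IAO basis, by charge the IAO charge.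

Where do the two hydrogens stand near the reactant end? The distances from H8 to its two oxygens and from H7 to its two carbons are what to look at, and the calculation finds that at 4% of the stretch of the path in which the bonds change the electronic energy at B3LYP-D3(BJ)/def2-SVP in the gas phase is 7.4 kcal/mol above the minimum at the reactant end of the path, with C2-H7 at 1.97 Å (bond order 0.03), O6-H8 at 1.62 Å (0.12), C7-H7 at 1.13 Å (0.87), O8-H8 at 0.99 Å (0.74).

The next thing to look at is the top of the energy profile, with the same four bonds. There, at 51% of that stretch the energy is 42.8 kcal/mol, with C2-H7 at 1.57 Å (bond order 0.29), O6-H8 at 1.04 Å (0.66), C7-H7 at 1.30 Å (0.51), O8-H8 at 1.63 Å (0.19).

Where on the path does this point lie? The transition state comes at 51% of the stretch of the path in which the bonds change. On its position, the blind forecast that the transition state would be central holds: judged by how far the bond changes have come, the transition state is central.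

Do the four bonds to hydrogen change together or one after the other? For the two bonds to H8, along the path O8-H8 and O6-H8 change together. Their common place is fixed by one number: O8-H8 reaches half of its change at 26% of the stretch of the path in which the bonds change. The new bond to carbon has its own mark, for C2-H7 reaches half of its change at 62% of that stretch. Turning to the sequence: the blind forecast that O8-H8 would change before C2-H7 along the path holds: along the path O8-H8 changes before C2-H7.

Does this sequence divide the path? The forecast that the path would run in two stages does not hold: the path has a single stage.

How high is the barrier? The path's own top corresponds to a barrier in electronic energy above the minimum at the reactant end of the path at B3LYP-D3(BJ)/def2-SVP in the gas phase that comes to 42.8 kcal/mol. Single-point energies on the same geometries yield a barrier in electronic energy above the minimum at the reactant end of the path at ωB97M-V/def2-TZVP//B3LYP-D3(BJ)/def2-SVP in the gas phase that comes to 46.1 kcal/mol. As to the height, the blind forecast of 46.0 kcal/mol for the barrier in electronic energy above the minimum at the reactant end of the path at B3LYP-D3(BJ)/def2-SVP in the gas phase was 3.2 kcal/mol too high.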